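The reactant `C[CH:7](C)[C:8](C)(C)[NH:2][CH2:4]N` is an open chain. The quaternary carbon C8 carries two methyl groups, the nitrogen N2 and the isopropyl carbon C7. On the other side of N2 stands the methylene carbon C4, which bears a primary amino group and the hydrogen H4. The products are `C[C-:8](C)/[NH+:2]=[CH:4]\N` and propane, `C[CH2:7]C`. Reading one drawing against the other gives the list of events. C8-C7 breaks, and the isopropyl unit leaves the chain. C4-H4 breaks, and the hydrogen leaves the methylene carbon. C7-H4 forms, and the departing carbon becomes the middle carbon of propane. What remains is drawn with a negative formal charge on C8, a positive one on N2 and a double bond from N2 to C4. One molecule goes in and two come out, and the hydrogen travels from C4 to C7 across the nitrogen that lies between C4 and C8.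

How high is the barrier of such a fragmentation, and what can be said of it from related reactions before this case is treated itself? The related reactions must be named before a number is drawn from them. The class is defined by the bonds that form, break and change their bond order (C7-H4 forms, C8-C7 and C4-H4 break, and C8-N2 changes its bond order), by one reactant molecule and by the RGD1 data set, computed anew at B3LYP-D3(BJ)/def2-SVP; nothing else is shared by rule. The numbers of the class are counted over 43 of the reactions of this class from the RGD1 data set that we have computed anew, each with a path of our own that joins its two ends.

A convention is needed at this point: energies are given in electronic energy at ωB97M-V/def2-TZVP//B3LYP-D3(BJ)/def2-SVP in the gas phase, unless something else is named, and a barrier is counted from the minimum at the reactant end of the path. How closely does the median of the other members hit a member that has been set aside? The test over the set yields a mean absolute error of 5.2 kcal/mol for the card's own estimate of the barrier in electronic energy (the median of the other members), each member left out in turn. As a count, for 28% of the members the left-out estimate lies within two kcal/mol of the calculated barrier. With that spread in mind the anchor can be read. The set has a median barrier of the class of 83.9 kcal/mol in electronic energy above the minimum at the reactant end of the path, and at its upper end stands a 90th-percentile barrier of the class of 90.5 kcal/mol.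

Applied to the present chain, the class card's estimate of 83.9 kcal/mol for the barrier in electronic energy above the minimum at the reactant end of the path at ωB97M-V/def2-TZVP//B3LYP-D3(BJ)/def2-SVP in the gas phase, made without this reaction, came out 0.5 kcal/mol too low. The path of this reaction itself has an 84.4 kcal/mol barrier in electronic energy above the minimum at the reactant end of the path at ωB97M-V/def2-TZVP//B3LYP-D3(BJ)/def2-SVP in the gas phase. Its two ends are separated by a reaction energy of 51.0 kcal/mol in electronic energy between the minima at the two ends of the path at ωB97M-V/def2-TZVP//B3LYP-D3(BJ)/def2-SVP in the gas phase.

The same procedure can be asked for the geometry of the saddle point. Where do the three reacting contacts stand when the energy is at its top? For the set the calculations give a median C7-H4 length of 1.47 Å at the transition states of the class, with a 10th-percentile C7-H4 length of 1.31 Å, and a median C8-C7 length of 2.60 Å. For the new bond to hydrogen, the class card's estimate of 1.47 Å for C7-H4 at the transition state, made without this reaction, came out exactly right. For the carbon-carbon bond that opens, the class card's estimate of 2.60 Å for C8-C7 at the transition state, made without this reaction, came out 0.06 Å too short. For the bond that gives up the hydrogen, the class card's estimate of 1.36 Å for C4-H4 at the transition state, made without this reaction, came out 0.03 Å too long. The optimised saddle point of this reaction shows lengths of 1.47 Å for C7-H4 and 2.66 Å for C8-C7 and 1.33 Å for C4-H4 at the transition state. How far have the two breaking bonds come relative to one another? Here by bond order is meant the Wiberg bond order in the IAO basis, at B3LYP-D3(BJ)/def2-SVP. On that scale, at the transition state, C4-H4 is less advanced than C8-C7. Along the path as a whole, the saddle point is central.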